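How high is the barrier of the step `CO[c:9]1[cH:8][cH:3]o[cH:5]1.Fc1ccc(C[CH:7]=[O:4])cc1>>CO[C:9]1=[CH:8][C@@H:3]2O[C@H:5]1[C@H:7](Cc1ccc(F)cc1)[O:4]2`, and how far does that number differ from level to level on one set of optimised structures?

Two bonds have to be made, C5-C7 and C3-O4, and the drawing shows no bond broken outright. Read off the structures, C7-O4 drops to a single bond, C5-C9 and C8-C3 each drop to a single bond, and C9-C8 rises to a double bond. C5 and C3 are the two ring carbons bonded to the ring oxygen of `CO[c:9]1[cH:8][cH:3]o[cH:5]1`, and the methoxy group stands on C9. C7 and O4 are the aldehyde carbon and oxygen of `O=CCc1ccc(F)cc1`. The product `CO[C:9]1=[CH:8][C@H:3]2[O:4][C@@H:7](Cc3ccc(F)cc3)[C@@H:5]1O2` keeps that ring oxygen as a bridge between C3 and C5. The step drawn here, read from left to right, is a hetero-Diels-Alder reaction of a diene with a heterodienophile.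

The saddle point and the minima on both sides were optimised at B3LYP-D3(BJ)/def2-SVP, and every other level is a single point on those geometries. At the saddle point the reacting atoms C5, C9, C8, C3, O4 and C7 form a ring of six atoms, and its shape is endo. Three questions are open. What barrier does each level give? What reaction energy does each level give? How large is each shift against the geometry's own level?

Energies are given in electronic energy at B3LYP-D3(BJ)/def2-SVP in the gas phase and a barrier is counted from the separated molecules, unless something else is named. On the optimised structures the step has a barrier of 15.5 kcal/mol above the separated molecules, in electronic energy at B3LYP-D3(BJ)/def2-SVP in the gas phase. The first single point gives a barrier of 15.7 kcal/mol above the separated molecules, in electronic energy at M06-2X/6-31G(d)//B3LYP-D3(BJ)/def2-SVP in the gas phase. Its partner with the other basis set gives a barrier of 19.7 kcal/mol above the separated molecules, in electronic energy at M06-2X/def2-TZVP//B3LYP-D3(BJ)/def2-SVP in the gas phase. The third single point yields a barrier of 15.2 kcal/mol above the separated molecules, in electronic energy at PBE0-D3(BJ)/def2-TZVP//B3LYP-D3(BJ)/def2-SVP in the gas phase. The fourth closes the series with a barrier of 16.5 kcal/mol above the separated molecules, in electronic energy at ωB97X-D/def2-SVP//B3LYP-D3(BJ)/def2-SVP in the gas phase.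

Now the reaction energies, in the same sequence of levels. The series opens with a reaction energy of -2.6 kcal/mol between the separate, relaxed molecules of the two sides, in electronic energy at B3LYP-D3(BJ)/def2-SVP in the gas phase. The first single point gives a reaction energy of -9.8 kcal/mol between the separate, relaxed molecules of the two sides, in electronic energy at M06-2X/6-31G(d)//B3LYP-D3(BJ)/def2-SVP in the gas phase. Its partner gives a reaction energy of -4.4 kcal/mol between the separate, relaxed molecules of the two sides, in electronic energy at M06-2X/def2-TZVP//B3LYP-D3(BJ)/def2-SVP in the gas phase. The third single point yields a reaction energy of -6.9 kcal/mol between the separate, relaxed molecules of the two sides, in electronic energy at PBE0-D3(BJ)/def2-TZVP//B3LYP-D3(BJ)/def2-SVP in the gas phase. The fourth has a reaction energy of -7.2 kcal/mol between the separate, relaxed molecules of the two sides, in electronic energy at ωB97X-D/def2-SVP//B3LYP-D3(BJ)/def2-SVP in the gas phase.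

The shifts of the barrier remain, again in that sequence. For the first single point, from B3LYP-D3(BJ)/def2-SVP to M06-2X/6-31G(d)//B3LYP-D3(BJ)/def2-SVP the barrier, counted from the separated molecules, moves by 0.2 kcal/mol: the two values count as about the same; both barriers are in electronic energy in the gas phase. For its partner, from B3LYP-D3(BJ)/def2-SVP to M06-2X/def2-TZVP//B3LYP-D3(BJ)/def2-SVP the barrier, counted from the separated molecules, rises by 4.2 kcal/mol; both barriers are in electronic energy in the gas phase. For the third, from B3LYP-D3(BJ)/def2-SVP to PBE0-D3(BJ)/def2-TZVP//B3LYP-D3(BJ)/def2-SVP the barrier, counted from the separated molecules, moves by 0.3 kcal/mol: the two values count as about the same; both barriers are in electronic energy in the gas phase. And for the fourth, from B3LYP-D3(BJ)/def2-SVP to ωB97X-D/def2-SVP//B3LYP-D3(BJ)/def2-SVP the barrier, counted from the separated molecules, moves by 1.0 kcal/mol: the two values count as about the same; both barriers are in electronic energy in the gas phase.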